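What has to happen to the bonds in `CNC(=O)[CH2:5][CH2:4][O:8][C:1](C)=[O:9]>>CNC(=O)[CH:5]=[CH2:4].C[C:1](=[O:8])[OH:9]`?

The bond to be made is H5-O9, and the two bonds to be broken are H5-C5 and C4-O8. The step drawn here, read from left to right, is an ester pyrolysis (syn elimination of an acid from a carboxylic or carbonic ester). On the left stands one molecule, `CNC(=O)[CH2:5][CH2:4][O:8][C:1](C)=[O:9]`, an ester of acetic acid. Its alcohol part is a chain of two methylene carbons: C4 is bound to the ester oxygen O8, and C5 is bound to the carbonyl carbon of an amide whose nitrogen carries a methyl group. H5 is one of the two hydrogens on C5. In the acetyl part, C1 is bound to a methyl group, to O8 by a single bond and to O9 by a double bond. On the right stand two molecules. The first, `[CH2:4]=[CH:5]C(=O)NC`, is an acrylamide with the same methyl group on nitrogen: C5-C4 rises to a double bond, C4 ends as a terminal methylene, and C5 keeps one hydrogen beside the amide carbonyl carbon. The second, `C[C:1](=[O:8])[OH:9]`, is acetic acid. H5 passes from C5 to O9, O8-C1 rises to a double bond, and C1-O9 drops to a single bond.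

All energies are electronic energies in the gas phase; the two levels differ in how the energy is computed, not in the structures: the geometries are those of B3LYP-D3(BJ)/def2-SVP; reaction energies are differences between the separate, relaxed molecules of the two sides. From B3LYP-D3(BJ)/def2-SVP to ωB97M-V/def2-TZVP this step's reaction energy goes from 20.4 kcal/mol to 17.8 kcal/mol: a shift of -2.6 kcal/mol. In this class, with 220 steps counted, the shift has its median at -2.0 kcal/mol; -3.3 kcal/mol to -0.9 kcal/mol holds eight of ten; this step, one of those counted, lies inside that span. For a further step of this class, take 2.0 kcal/mol off the value at B3LYP-D3(BJ)/def2-SVP, and the result estimates that step's reaction energy at ωB97M-V/def2-TZVP, with a margin of 1.3 kcal/mol (how far that span reaches from its median); such a margin covers the move from one level to the other and says nothing of the error left at the second. Applied to this step, the rule turns 20.4 kcal/mol into 18.4 kcal/mol (less 2.0 kcal/mol), against 17.8 kcal/mol at ωB97M-V/def2-TZVP; the difference, 0.6 kcal/mol, is inside the margin.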